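Two bonds have to change in the reaction as drawn, `COc1cccc[c:2]1[O:6][C:8](SC)=[S:1]>>COc1cccc[c:2]1[S:1][C:8](SC)=[O:6]`: C2-S1 has to form and C2-O6 has to break. The step drawn here, read from left to right, is a 1,3 shift of an aryl group from oxygen to sulfur in O-aryl thiono compounds. The reactant is a benzene ring with oxygen on two neighbouring carbons. One of these oxygens belongs to a methoxy group. The other is O6, which ties the ring carbon C2 to the thiocarbonyl carbon C8. The methoxy group therefore sits on the ring carbon next to C2, and C2 itself carries no hydrogen. C8 has three partners: O6 by a single bond, S1 by a double bond, and the sulfur of a methylthio group by a single bond. S1 is bonded to C8 alone. In the product, C2 bears S1 in place of O6. O6-C8 rises to a double bond and C8-S1 drops to a single bond. C8 is now a carbonyl carbon with two sulfur atoms on it, S1 and the methylthio sulfur. Geometries from B3LYP-D3(BJ)/def2-SVP; on them electronic energies in the gas phase, barriers from the reactant at its lowest located minimum. The barrier of this step: 45.7 kcal/mol at M06-2X/def2-TZVP; 43.1 kcal/mol at ωB97M-V/def2-TZVP; the move, -2.6 kcal/mol. The median move among 253 steps of its class computed alike is -2.6 kcal/mol; between -2.8 kcal/mol and -2.4 kcal/mol fall eight of ten moves: this step lies inside that span. What carries over to a next step computed alike is the barrier at M06-2X/def2-TZVP plus the class's median, with an allowance of 0.2 kcal/mol, as an estimate of the barrier at ωB97M-V/def2-TZVP: in eight of ten cases or more a counted step stayed within the allowance. Left as it stands, this step's 45.7 kcal/mol at M06-2X/def2-TZVP lies 2.6 kcal/mol from its barrier at ωB97M-V/def2-TZVP; the sum comes to 43.1 kcal/mol with the median, 0.0 kcal/mol away: within the allowance. This step is itself among the 253 steps counted.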